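What changes between the two sides of this step, and at which atoms?

Start with the groups on the reacting atoms, as the drawing has them: `F[C:5]F.CC[C:7](C(=O)OC)=[CH2:4]>>CC[C@:7]1(C(=O)OC)[C:5](F)(F)[CH2:4]1`. As drawn, from left to right, this step is an addition of a singlet carbene to an alkene (cyclopropanation).

The left side holds two molecules. One is difluorocarbene, in which C5 carries two fluorine atoms, has two bonds in all and bears no hydrogen. The other is an unsaturated methyl ester, and its double bond joins C4 to C7. C4 is a methylene end with two hydrogens. C7 is the substituted end: it bears an ethyl group and a methyl ester group, with the carbonyl carbon of the ester bonded directly to it, and it has no hydrogen.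

The right side holds a single molecule, a cyclopropane that carries the ester group. Its ring has three carbon atoms. Two bonds are new on this side: C5-C4 and C5-C7. C4-C7 drops to a single bond, and no connection between atoms is gone. C5 has four bonds here, two of them to fluorine. C7 carries four different groups, and the product is drawn with one configuration at that atom.

By reaction energy is meant the difference between the separate, relaxed molecules of the two sides; all energies are electronic energies in the gas phase; one set of geometries, optimised at B3LYP-D3(BJ)/def2-SVP, serves both levels. This step's reaction energy reads -51.2 kcal/mol at B3LYP/def2-SVP and -54.9 kcal/mol at B3LYP-D3(BJ)/def2-SVP; that is a shift of -3.7 kcal/mol. Within the class, over 134 counted steps, the shift has a median of -4.2 kcal/mol, eight of ten from -7.1 kcal/mol to -3.4 kcal/mol; this step, one of those counted, lies inside that span. As to a further step of the class, take 4.2 kcal/mol off the value at B3LYP/def2-SVP, and the result estimates its reaction energy at B3LYP-D3(BJ)/def2-SVP; the margin is 2.9 kcal/mol (how far the span above reaches from its median); that margin is on the change of level alone. On this step: -51.2 kcal/mol less 4.2 kcal/mol gives -55.4 kcal/mol, against -54.9 kcal/mol at B3LYP-D3(BJ)/def2-SVP; 0.5 kcal/mol apart, inside the margin.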